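In the reaction `C[C:5]1=[C:10](Oc2ccccc2)[O:6][C:7](=[O:3])[C:2]1=[O:9]>>C[C:5]([C:10](Oc1ccccc1)=[O:6])=[C:2]=[O:9].[C-:7]#[O+:3]`, the bonds that have to break are O6-C7 and C7-C2, and no connection forms between atoms that are apart in the reactant. The step drawn here, read from left to right, is a loss of carbon monoxide from a furan-2,3-dione to an alpha-oxoketene. The reactant is a five-membered ring of four carbon atoms and one oxygen atom, running C5, C10, O6, C7, C2. A double bond joins C5 and C10 in the ring; C5 carries a methyl group and C10 a phenoxy group. C7 is a carbonyl carbon with the oxygen O3 outside the ring, and C2 is a second carbonyl carbon with the oxygen O9. Cleaving both bonds at C7 releases that atom with O3 as the second product, carbon monoxide, drawn with a formal minus charge on C7 and a formal plus charge on O3. C7-O3 rises to a triple bond. The other product is an open chain. In it, C2-C5 rises to a double bond and C5-C10 drops to a single bond, which gives the cumulated ketene unit of C5, C2 and O9. O6-C10 rises to a double bond. O6, a ring oxygen in the reactant, is the carbonyl oxygen of a phenyl ester group on the product side, and that ester group stands on C5 beside the methyl group. For both reaction energies the reactant side's energy is taken off the product side's: a difference between the separate, relaxed molecules of the two sides; in this class one molecule becomes two; geometries, harmonic frequencies and energies are all computed at B3LYP-D3(BJ)/def2-SVP in the gas phase. In electronic energy the reaction energy is 10.5 kcal/mol, with zero-point energy 6.9 kcal/mol: this step's correction comes to -3.6 kcal/mol. The correction is a change in zero-point energy, the energy that every vibration keeps even at absolute zero: where one molecule splits, some of its vibrations turn into translation and rotation of the two parts, which takes from the product side's zero-point energy. Whatever the class, over 8,144 computed steps in which one molecule becomes two, the largest with 24 non-hydrogen atoms, the median of the corrections is -3.8 kcal/mol and four in five fall between -5.0 kcal/mol and -2.4 kcal/mol; for any such step of a class not counted here: take 3.8 kcal/mol off its electronic reaction energy; margin 1.4 kcal/mol. -4.3 kcal/mol is the median correction of 350 counted steps of this one class; four in five of them lie from -4.5 kcal/mol to -3.9 kcal/mol; this step's own correction lies over that range. With the class known, take 4.3 kcal/mol off a further step's electronic reaction energy to get the one with zero-point energy, with a margin of 0.4 kcal/mol (how far that range reaches from its median); both margins are on the correction between the two kinds of energy, neither on the level's own error. Worked on this step, the rule by the count of molecules gives 6.7 kcal/mol; computed: 6.9 kcal/mol; 0.2 kcal/mol apart, inside the count's margin of 1.4 kcal/mol. By the class's median, 10.5 kcal/mol less 4.3 kcal/mol, the estimate for this step is 6.2 kcal/mol: a gap of 0.7 kcal/mol to the computed 6.9 kcal/mol, outside the class's margin of 0.4 kcal/mol; of the two the rule by the count of molecules lands nearer.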